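`C[c:1]1[n:7][n:8][cH:2][n:10][n:6]1.CC[C:3]#[C:9]C`

Each reacting atom carries one group as drawn: a methyl group on C1 and a hydrogen on C2, the two carbons of the azine `C[c:1]1[n:7][n:8][cH:2][n:10][n:6]1`, and an ethyl group on C3 and a methyl group on C9, the two alkyne carbons of `CC#CCC`. In the six-membered azine ring, C1 and C2 stand opposite each other, and the nitrogens form two bonded pairs, N6-N10 and N7-N8. The reaction as drawn is `C[c:1]1[n:7][n:8][cH:2][n:10][n:6]1.CC[C:3]#[C:9]C>>CC[C:3]1=[C:9](C)[C@H:2]2[N:8]=[N:7][C@:1]1(C)[N:6]=[N:10]2`. As drawn, from left to right, this step is a Diels-Alder reaction of an azine with an alkyne. Two bonds form: C1-C3 joins the ring carbon bearing methyl to the alkyne carbon bearing ethyl, and C2-C9 joins the ring carbon bearing hydrogen to the alkyne carbon bearing methyl. The triple bond C3-C9 drops to a double bond. In the ring, C1-N6, C1-N7, N8-C2 and N10-C2 each drop to a single bond, while N6-N10 and N7-N8 each rise to a double bond. New in the product is a bicyclic skeleton with C1 and C2 as bridgeheads, linked by three two-atom bridges, one of carbon and two of nitrogen. C1 now bears methyl, C3 and two nitrogens; C2 bears hydrogen, C9 and two nitrogens; C3 bears ethyl and C1; C9 bears methyl and C2. Harmonic frequencies, geometries and energies all come from B3LYP-D3(BJ)/def2-SVP, gas phase; both barriers are heights above the separated molecules; throughout this class two molecules meet at the saddle point. The zero-point energy is the vibrational energy left at absolute zero; the saddle point's share less the starting point's is added to the electronic barrier. A correction of +1.6 kcal/mol leads from this step's barrier of 15.0 kcal/mol in electronic energy to 16.6 kcal/mol with zero-point energy. Four in five of 182 counted steps of the class show a correction from +0.8 kcal/mol to +1.5 kcal/mol, median +1.1 kcal/mol; this step's correction lies over that range. With only the electronic barrier of a further step in hand: add 1.1 kcal/mol, keep 0.4 kcal/mol as margin; at least four of five counted steps lay inside. Here: 16.1 kcal/mol by the sum, 16.6 kcal/mol by the calculation: 0.5 kcal/mol apart, outside the margin.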